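`Fc1ccc([C:4]2=[CH:1][CH2:6][CH2:5]2)cc1>>Fc1ccc([C:4]([CH:1]=[CH2:6])=[CH2:5])cc1`

`O=C(C(F)(F)F)[C:4]1=[CH:1][CH2:6][CH2:5]1>>O=C(C(F)(F)F)[C:4]([CH:1]=[CH2:6])=[CH2:5]`

The two reactions shown share their class: either one, taken from left to right as drawn, is an electrocyclic ring opening of a cyclobutene.

Both reactions involve the same four carbon atoms, C1, C4, C5 and C6. On the left-hand side of each, these atoms form a four-membered ring in the sequence C4, C1, C6, C5. On the right-hand side of each, the ring is gone and they form an open-chain diene with the sequence C5, C4, C1, C6, in which C5 and C6 are terminal methylene carbons. One bond breaks, C6-C5. C6-C1 rises to a double bond, C4-C5 rises to a double bond, and C1-C4 drops to a single bond. The one group that differs between the members sits on C4 on both sides of each reaction, and C4 is itself an atom whose bonds change. In the 4-fluorophenyl member, that group is a benzene ring joined to C4 through one ring carbon, and its fluorine, at the para position, lies further off. In the trifluoroacetyl member, a carbonyl carbon is bonded directly to C4, and this carbon also bears the oxygen and a trifluoromethyl group, whose fluorines lie further off.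

Reactants and products keep the structures optimised at B3LYP-D3(BJ)/def2-SVP, where their harmonic frequencies are computed as well; the reaction energies compared come from the single level B3LYP-D3(BJ)/def2-SVP, for the gas phase; both reaction energies are defined alike: the difference between the reactant and the product, each at its lowest located minimum, with the left-hand side subtracted; which member has the lower, that is the more negative, reaction energy is said only for differences above 1.0 kcal/mol; in the free energies the temperature is 298.15 K and each molecule is an ideal gas at 1 atm. In electronic energy the reaction energy of the 4-fluorophenyl member is -6.0 kcal/mol and that of the trifluoroacetyl member -4.3 kcal/mol; the difference comes to 1.7 kcal/mol, and the lower value belongs to the 4-fluorophenyl member. The 4-fluorophenyl member's reaction energy in free energy amounts to -7.0 kcal/mol, the trifluoroacetyl member's to -4.9 kcal/mol: the 4-fluorophenyl member is lower in reaction energy by 2.1 kcal/mol. The difference, the trifluoroacetyl member's reaction energy less the 4-fluorophenyl member's, is what a formal exchange would cost or give: the trifluoroacetyl member's reaction forwards together with the 4-fluorophenyl member's backwards. The shifts from electronic energy to free energy are -1.0 kcal/mol (the 4-fluorophenyl member) and -0.6 kcal/mol (the trifluoroacetyl member): the difference goes from +1.7 kcal/mol to +2.1 kcal/mol, a change of 0.4 kcal/mol. The count for this class covers 177 pairs built from 120 reactions: signs aside, the median is 1.2 kcal/mol for a reaction energy's shift and 0.4 kcal/mol for a difference's change, and 0.7 kcal/mol bounds the change in eight pairs out of ten; ranking is possible in electronic energy for 114 pairs: in free energy the ranking comes out the same in 108, opposite in none, too close to call in 6; this pair was itself counted. Given a further pair from this class, the difference in electronic energy serves as the estimate in free energy, to within 0.7 kcal/mol eight times out of ten; in 108 of the 114 ranked pairs the lower member stays the same; the 0.4 kcal/mol of a difference compares with 1.2 kcal/mol for a reaction energy on its own: at least double; the accuracy of the harmonic treatment is not what these counts test. Held against that rule, this pair's difference changes by 0.4 kcal/mol, within the rule's 0.7 kcal/mol; the 4-fluorophenyl member stays the lower member, in electronic energy and in free energy.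

How often such an estimate holds was counted on some computed cases of the class; for further cases it may hold less often.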